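Let's put the step on the board and read it slowly: `C[C@@:7]12CC[C@@H:4]([CH:3]=[N:8]1)[N:9]=[N:2]2>>C[C:7]1=[N:8][CH:3]=[CH:4]CC1.[N:9]#[N:2]`.

To the forecaster, the first thing in these structures was dinitrogen, an extremely stable fragment to lose.

The step drawn here, read from left to right, is a retro-Diels-Alder loss of dinitrogen from the bicyclic adduct of an azine and an alkene.

We read the drawing carefully now. C7 and C4 are the two bridgeheads, and three bridges of two atoms each join them: N2 and N9, then N8 and C3, then two methylene groups. C7 carries a methyl group and is bonded to N8, while C4 carries a hydrogen and is bonded to C3. Two bonds break, C7-N2 and N9-C4. On the product side, C7-N8 rises to a double bond, C4-C3 rises to a double bond, C3-N8 drops to a single bond, and N2-N9 rises to a triple bond. The drawn product is a six-membered ring beside free dinitrogen.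

The forecaster reasoned that so large a driving force should lower the barrier. The forecaster reasoned also that the reactant would still have to stretch two sigma bonds before the new pi system paid anything back. That cost was expected to set the height of the climb. The two bridgeheads looked different to the forecaster. The forecaster argued that the methyl group and the attached imine nitrogen should stabilize partial positive or radical character at C7, compared with the secondary carbon at C4. C7-N2 was expected to be the longer bond at the transition state, with N9-C4 lagging somewhat behind and both clearly stretched. The forecaster concluded that so much stretching in both bonds would mean a central transition state.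

Time for the energies, and the ground rules come with them: what follows is electronic energy at B3LYP-D3(BJ)/def2-TZVP on geometries from B3LYP-D3(BJ)/def2-SVP in the gas phase wherever nothing else is named, with each barrier counted from the reactant at its lowest located minimum. The overall balance of the step comes to a reaction energy of -37.2 kcal/mol in electronic energy between the separate, relaxed molecules of the two sides at B3LYP-D3(BJ)/def2-TZVP//B3LYP-D3(BJ)/def2-SVP in the gas phase. And how high is the climb? The calculation gives a barrier of 6.0 kcal/mol in electronic energy above the reactant at its lowest located minimum at B3LYP-D3(BJ)/def2-TZVP//B3LYP-D3(BJ)/def2-SVP in the gas phase. The blind forecast of 32.0 kcal/mol for the barrier in electronic energy above the reactant at its lowest located minimum at B3LYP-D3(BJ)/def2-TZVP//B3LYP-D3(BJ)/def2-SVP in the gas phase was 26.0 kcal/mol too high.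

Now the two breaking bonds, one at a time. At the methyl-bearing bridgehead the optimised path has C7-N2 at 1.52 Å at the reactant end of the path and C7-N2 at 1.81 Å at the transition state. The forecast of 2.08 Å for C7-N2 was 0.27 Å too long. At the other bridgehead we find N9-C4 at 1.51 Å at the reactant end of the path and N9-C4 at 1.84 Å at the transition state. The forecast of 1.96 Å for N9-C4 was 0.12 Å too long, which counts as a hit. Side by side on the board, C7-N2 at the transition state, 1.81 Å, and N9-C4, 1.84 Å, are about the same.

We turn from distances to bonding, and here charges are IAO charges and bond orders are Wiberg bond orders in the IAO basis, at B3LYP-D3(BJ)/def2-SVP. The saddle point carries a bond order of 0.57 for C7-N2 at the transition state and a bond order of 0.57 for N9-C4. Around the ring we read a bond order of 1.25 for C7-N8, a bond order of 1.25 for C4-C3 and a bond order of 1.58 for C3-N8. Between the two nitrogens stands a bond order of 2.33 for N2-N9.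

What does the path look like as a whole? Along the path the bonds change in one stage. For the pair of breaking bonds, along the path N9-C4 and C7-N2 change together. N9-C4 and C7-N2 are about equally far along at the transition state.

So where on the path does the saddle point sit? C7-N2 stands at 38% of its change in bond order at the transition state, and N9-C4 stands at 39% of its change in bond order. For the pair, on average the two breaking bonds stand at 38% of their change in bond order. The blind forecast that the transition state would be central does not hold: this is an early transition state.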